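I begin with what is drawn. The ring `CNC(=O)[c:3]1[n:4][n:5][cH:1][n:9][n:8]1` has six atoms, four nitrogens and two carbons. C3 carries the methylamide group. C1 carries a hydrogen. The two carbons are separated by two nitrogens on either side. The alkyne `CO[C:2]#[CH:6]` has a methoxy group on C2 and a hydrogen on C6. So one end of the triple bond carries a group and the other end carries only hydrogen.

Now the whole change: `CNC(=O)[c:3]1[n:4][n:5][cH:1][n:9][n:8]1.CO[C:2]#[CH:6]>>CNC(=O)[C@:3]12[N:4]=[N:5][C@H:1]([N:9]=[N:8]1)[CH:6]=[C:2]2OC`. The step drawn here, read from left to right, is a Diels-Alder reaction of an azine with an alkyne.

I read the bonds off the drawing. Two bonds form, C3-C2 and C1-C6. C3-C2 joins the carbon with the methylamide group to the carbon with the methoxy group. C1-C6 joins the two carbons that carry hydrogen. C3-N4, C3-N8, N5-C1 and N9-C1 each drop to a single bond. N4-N5 and N8-N9 each rise to a double bond. C2-C6 is drawn triple on the left and double on the right. Three links of two atoms each now join C3 and C1: N4-N5, N8-N9 and C2-C6. C2 keeps its methoxy group. C6 and C1 keep their hydrogens.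

That is the drawing. Now I fix my terms. The setting, unless another is named: electronic energy, B3LYP-D3(BJ)/def2-SVP, the gas phase, with a barrier measured from the complex of the two partners. By bond order is meant the Wiberg bond order in the IAO basis, by charge the IAO charge.

I look at C1 and C6, the two carbons with hydrogen, and at C3 and C2 beside them. 25% into the stretch of the path in which the bonds change, the electronic energy at B3LYP-D3(BJ)/def2-SVP in the gas phase stands at 14.5 kcal/mol above the complex of the two partners; C3-C2 is 2.69 Å long (bond order 0.10), C1-C6 is 2.09 Å long (0.32).

Where does the transition state lie? 33% of the stretch of the path in which the bonds change lies before the transition state. The calculation gives a barrier that comes to 15.5 kcal/mol in electronic energy above the complex of the two partners at B3LYP-D3(BJ)/def2-SVP in the gas phase. Beside it stands a barrier that comes to 19.9 kcal/mol in electronic energy above the complex of the two partners at ωB97M-V/def2-TZVP//B3LYP-D3(BJ)/def2-SVP in the gas phase.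

Which of the two new bonds has come further there? At the transition state, C1-C6 is further along than C3-C2. And how far have the two come on average? At the transition state the two forming bonds stand, on average, at 28% of their change in bond order; under 40% counts as early and over 60% as late, so it is early; the per cent of the stretch measures something else, the place on the way.

Do C3-C2 and C1-C6 change together or one after the other? Along the path C1-C6 changes before C3-C2. Where does each of them reach half of its change? C1-C6 reaches half of its change at 37% of the stretch of the path in which the bonds change, and C3-C2 reaches half of its change at 70% of that stretch. Along the path the bonds change in one stage.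

I turn to C3-C2 and C1-C6 again. 97% into the stretch of the path in which the bonds change, the electronic energy at B3LYP-D3(BJ)/def2-SVP in the gas phase stands at 28.4 kcal/mol below the complex of the two partners; C3-C2 is 1.66 Å long (bond order 0.87), C1-C6 is 1.51 Å long (1.01).

From the point at 97% of that stretch the energy has 7.9 kcal/mol yet to fall to the minimum at the product end of the path. The step has a reaction energy that comes to -36.3 kcal/mol in electronic energy between the minima at the two ends of the path at B3LYP-D3(BJ)/def2-SVP in the gas phase.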